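What sits on the reacting atoms, before anything is computed? In `c1ccc([C:8]#[N+:5][S-:1])cc1` a phenyl ring is bonded to C8, C8 is bonded to N5, and S1 stands at the end of the chain, with a formal positive charge on N5 and a formal negative charge on S1. In `C/[CH:6]=[CH:2]\c1ccoc1` the double bond joins C6, which carries a methyl group, to C2, which carries a furyl ring. The methyl group and the furyl ring are drawn cis.

Which bonds have to be made? Two bonds form on each path, and the drawings allow two pairings. Path 2 is drawn as `c1ccc([C:8]#[N+:5][S-:1])cc1.C/[CH:6]=[CH:2]\c1ccoc1>>C[C@H:6]1[S:1][N:5]=[C:8](c2ccccc2)[C@H:2]1c1ccoc1`, in which C8-C2 and S1-C6 form. Path 1 is drawn as `c1ccc([C:8]#[N+:5][S-:1])cc1.C/[CH:6]=[CH:2]\c1ccoc1>>C[C@H:6]1[C:8](c2ccccc2)=[N:5][S:1][C@H:2]1c1ccoc1`, in which C8-C6 and S1-C2 form. Each product is drawn with a five-membered ring. On both paths C2-C6 drops to a single bond and C8-N5 drops from a triple to a double bond. What differs is the neighbourhood: on path 2 the phenyl-bearing C8 is joined to C2, the carbon with the furyl ring, and on path 1 it is joined to C6, the carbon with the methyl group.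

Can the structures alone say which pairing meets the lower barrier? A forecaster tried. The forecaster reasoned that the furyl ring would donate into the double bond and that C6 would be the most nucleophilic alkene carbon. The forecaster expected that the electrophilic C8 would seek C6 and that S1 would pair with C2. It reasoned that the furyl ring would stabilize the character left on C2. The forecaster argued that path 1 would set the phenyl group beside the small methyl group and that path 2 would set it beside the furyl ring. The forecaster expected that path 1 would have the lower barrier and that a clear gap would separate the two paths.

The setting, unless another is named: electronic energy, ωB97M-V/def2-TZVP//B3LYP-D3(BJ)/def2-SVP, the gas phase, with a barrier measured from the separated molecules. The blind forecast that path 1 would have the lower barrier does not hold: the barrier in electronic energy above the separated molecules at ωB97M-V/def2-TZVP//B3LYP-D3(BJ)/def2-SVP in the gas phase on path 2, 9.5 kcal/mol, is lower than that on path 1, 11.6 kcal/mol. On the size of the gap, the blind forecast of 2.5 kcal/mol for the gap by which path 1 would lie below the other, both barriers taken in electronic energy above the separated molecules at ωB97M-V/def2-TZVP//B3LYP-D3(BJ)/def2-SVP in the gas phase, came out 4.6 kcal/mol too large.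

What remains, stated plainly? Path 2 is favoured over path 1, of the paths computed, and the barrier in electronic energy above the separated molecules at ωB97M-V/def2-TZVP//B3LYP-D3(BJ)/def2-SVP in the gas phase of path 2 lies 2.1 kcal/mol below that of path 1. The level belongs beside that verdict: the levels tried divide over which path they name.

Two barrier heights leave a further question open: what do the two saddle points look like? The bond orders are of Wiberg's kind, in the IAO basis and the charges are IAO charges, at B3LYP-D3(BJ)/def2-SVP. How far along the path does each one stand? The transition state is early in both paths. And how much of the new bonding exists there? The mean share of their change in bond order that the two forming bonds have made at the transition state of path 1, 28%, is smaller than that at the transition state of path 2, 34%.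

Do the two new bonds of a path keep pace with each other? The synchronicity at the transition state of path 1, 0.83, is smaller than that at the transition state of path 2, 0.95. On path 2 the bond orders give a direct answer: S1-C6 and C8-C2 are about equally far along at the transition state of path 2.

Can the charges tell the two saddle points apart? Sulfur is the place to start: the charge on S1 at the transition state of path 1, 0.02 e, and that at the transition state of path 2, 0.03 e, are about the same. For the carbons of the forming ring, path 1 has C8 with a charge of 0.10 e at the transition state of path 1, C6 with a charge of -0.15 e and C2 with a charge of -0.13 e. Path 2 has C8 with a charge of 0.12 e at the transition state of path 2, C2 with a charge of -0.18 e and C6 with a charge of -0.11 e.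

How do the two drawn products compare with the starting pair? The reaction energy in electronic energy between the separate, relaxed molecules of the two sides at ωB97M-V/def2-TZVP//B3LYP-D3(BJ)/def2-SVP in the gas phase on path 1, -49.7 kcal/mol, and that on path 2, -50.7 kcal/mol, are about the same.

And what does the level used for the geometries give for the two barriers? The barrier in electronic energy above the separated molecules at B3LYP-D3(BJ)/def2-SVP in the gas phase on path 1, 6.3 kcal/mol, and that on path 2, 6.3 kcal/mol, are about the same.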